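Let us begin with what the forecaster could see, and what it could not. It had the drawing, the bonds that change, the level and the medium, and it had no number from the calculation. So we put the same drawing on the board: `C/[N:8]=[N+:5](\C)[N-:4]C(=O)C(F)F.N#CC[C:9]#[CH:7]>>C[N:8]1[N:5](C)[N:4](C(=O)C(F)F)[C:9](CC#N)=[CH:7]1`. As drawn, from left to right, this step is a 1,3-dipolar cycloaddition of an azimine to an alkyne. Partner A is `C/[N:8]=[N+:5](\C)[N-:4]C(=O)C(F)F`, which bears N4, N5 and N8, and partner B is `[CH:7]#[C:9]CC#N`, which bears C7 and C9.

Let us read the drawing slowly. In partner A, N8 and N5 each carry a methyl group, and N4 carries the difluoroacetyl group. N5 has the formal positive charge and N4 the formal negative one. In partner B, C7 is the terminal carbon with its hydrogen, and C9 carries the cyanomethyl arm. N8-C7 and N4-C9 form. N8-N5 drops to a single bond, and the triple bond C7-C9 is drawn as a double bond in the product. The product holds a five-membered ring made of N8, N5, N4, C9 and C7.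

Now we follow the forecaster's reasoning, with the calculation still covered. The forecaster reasoned that azimines are high-energy, polarized dipoles and that alkynes are moderately reactive partners. The forecaster inferred a figure for the barrier from that pairing. The forecaster reasoned that the difluoroacetyl group pulls the negative charge of N4 into its carbonyl and that N4 is then the weaker nucleophile. It expected the bond from N4 to the more substituted carbon C9 to be the longer contact. It reasoned that N8 is the more electron-rich end and attacks the bare terminal carbon C7, so N8-C7 should be the shorter of the two. The forecaster argued that two new sigma bonds and a new ring make the step strongly exothermic. It concluded that the transition state should come early, with both forming bonds still long.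

Now we uncover the calculation. The setting, unless another is named: electronic energy, ωB97X-D/def2-TZVP//B3LYP-D3(BJ)/def2-SVP, the gas phase, with a barrier measured from the complex of the two partners. The path runs in one stage. The saddle point on this path has a single imaginary frequency of 386i cm-1, and of the stretching of the two forming bonds in the imaginary mode, N8-C7 makes up 52%.

We take the climb next. The calculation puts it at a 19.3 kcal/mol barrier above the complex of the two partners, in electronic energy at ωB97X-D/def2-TZVP//B3LYP-D3(BJ)/def2-SVP in the gas phase. The blind forecast of 17.0 kcal/mol for the barrier in electronic energy above the complex of the two partners at ωB97X-D/def2-TZVP//B3LYP-D3(BJ)/def2-SVP in the gas phase lies 2.3 kcal/mol under the calculated value. Across the whole step we then write down a -49.8 kcal/mol reaction energy between the minima at the two ends of the path, in electronic energy at ωB97X-D/def2-TZVP//B3LYP-D3(BJ)/def2-SVP in the gas phase.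

Next come the two contacts in the saddle-point geometry. The optimised structure has an N8-C7 distance of 2.06 Å at the transition state. The forecast of 2.20 Å for N8-C7 is 0.14 Å longer than the calculated value and counts as a hit. On the other side of the ring the structure has an N4-C9 distance of 2.20 Å. The forecast of 2.35 Å for N4-C9 is 0.15 Å longer than the calculated value and counts as a hit. In the finished ring these contacts are an N8-C7 distance of 1.39 Å at the product end of the path and an N4-C9 distance of 1.44 Å.

Bending both partners into the saddle-point geometry has a cost, so we enter that on the board. The electronic distortion energy of partner A at B3LYP-D3(BJ)/def2-SVP in the gas phase, 11.4 kcal/mol, is larger than that of partner B, 10.3 kcal/mol. Against that cost stands an electronic interaction energy of -20.4 kcal/mol between the two distorted partners at the transition state at B3LYP-D3(BJ)/def2-SVP in the gas phase.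

Let us also write the frontier orbitals beside each partner. Partner A has the HOMO of partner A at -6.8 eV at B3LYP-D3(BJ)/def2-SVP and the LUMO of partner A at -2.1 eV at B3LYP-D3(BJ)/def2-SVP. Partner B has the HOMO of partner B at -8.1 eV at B3LYP-D3(BJ)/def2-SVP and the LUMO of partner B at 0.0 eV at B3LYP-D3(BJ)/def2-SVP. The gap from the HOMO of partner B to the LUMO of partner A at B3LYP-D3(BJ)/def2-SVP, 6.0 eV, is smaller than the gap from the HOMO of partner A to the LUMO of partner B at B3LYP-D3(BJ)/def2-SVP, 6.8 eV.

The last question on the board is how far the bonding has come. The charges are IAO charges and the bond orders are of Wiberg's kind, in the IAO basis, at B3LYP-D3(BJ)/def2-SVP. The two fragments carry a net charge of 0.01 e on partner A at the transition state and a net charge of -0.01 e on partner B at the transition state. The forming bonds show a bond order of 0.38 for N8-C7 at the transition state and a bond order of 0.28 for N4-C9. The bonds of the old skeleton stand at a bond order of 1.34 for N8-N5, a bond order of 2.47 for C7-C9 and a bond order of 1.22 for N5-N4. Measured along the way to the product, N8-C7 has covered 33% of the way to its product bond order, and N4-C9 has covered 28% of the way to its product bond order. The two forming bonds have made 31% of their change in bond order on average. The calculation also assigns a synchronicity of 0.92 at the transition state. On the look of the saddle point, the blind forecast that the transition state would be early holds: the transition state is early.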